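`c1cncc([C:9]2(c3cccnc3)[N:8]=[N:1][CH2:2][S:6]2)c1`

The bonds to be broken are C2-N1 and N8-C9, both in the ring on the left of `c1cncc([C:9]2(c3cccnc3)[N:8]=[N:1][CH2:2][S:6]2)c1>>c1cncc([C-:9](c2cccnc2)[S+:6]=[CH2:2])c1.[N:8]#[N:1]`. As drawn, from left to right, this step is a loss of dinitrogen from a 2,5-dihydro-1,3,4-thiadiazole to a reactive thiocarbonyl ylide, which goes on to a thiirane in the Barton-Kellogg olefination.

The reactant `c1cncc([C:9]2(c3cccnc3)[N:8]=[N:1][CH2:2][S:6]2)c1` is built on a five-membered ring of C9, N8, N1, C2 and S6. N8 and N1 are joined by a double bond, an azo unit within the ring. C2 is a methylene carbon lying between N1 and S6, and S6 has two single bonds in the reactant, one to C2 and one to C9. C9 lies between S6 and N8 and carries two identical pyridyl groups, with no hydrogen on it. The two pyridine nitrogens stand outside the labelled atoms. Each bond that breaks joins a ring carbon to a ring nitrogen, C2 to N1 on one side and C9 to N8 on the other. In the product `[N:8]#[N:1]`, N1 and N8 have no partner but each other, and N1-N8 is drawn as a triple bond. The other product, `[CH2:2]=[S+:6][C-:9](c1cccnc1)c1cccnc1`, is an open chain of C2, S6 and C9. C2-S6 rises to a double bond, and S6 carries a formal positive charge. C9 has its bond to S6 and its two pyridyl groups, and it carries a formal negative charge. The two formal charges cancel, leaving the ylide neutral overall.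

All barriers rest on electronic energies from B3LYP-D3(BJ)/def2-SVP; as its zero a barrier has the reactant at its lowest located minimum; the structures are the gas-phase ones throughout, and a solvent model is laid on them in single-point calculations. This step's barrier stands at 20.5 kcal/mol in a conductor-like polarizable continuum model of acetonitrile and at 21.5 kcal/mol in the SMD (solvation model based on density) continuum model of acetonitrile: the change of model shifts the barrier by +1.0 kcal/mol. In the class as counted, 33 steps, the same change of model shifts the barrier by +0.9 kcal/mol in the median, and by +0.4 kcal/mol to +1.2 kcal/mol in eight of ten; this step, itself counted, lies within that span. Should a further step of the class come up, the estimate of the barrier in the SMD model of acetonitrile is the value in the conductor-like model of acetonitrile plus 0.9 kcal/mol; the margin that goes with the estimate is 0.5 kcal/mol, the span's greatest distance from the median; what the margin covers is the shift's spread among the counted steps, not a model's error; with 0.5 kcal/mol of margin on 0.9 kcal/mol, eight cases of ten share the sign of the shift, while its size runs from +0.4 kcal/mol to +1.2 kcal/mol. Taking this step as the case, 20.5 kcal/mol plus 0.9 kcal/mol is 21.4 kcal/mol, while the SMD model of acetonitrile gives 21.5 kcal/mol, so that 0.1 kcal/mol lies between the two, inside the margin; with nothing added the gap would be 1.0 kcal/mol.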